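Let us begin with what the forecaster could see, and what not. It had the two drawn reactants, `[C-:6]#[O+:2]` and `C[O:9][C:8](=O)C#N`, the drawn product `C[O:9][C:6](=[O:2])[C:8](=O)C#N`, and the list of bonds that change. It had no number from any calculation.

What do the drawings say? In the reactants C8 is bonded to the methoxy oxygen O9, and it carries a carbonyl oxygen and a cyano group. In the product C6 stands between C8 and O9. So C8-C6 forms, C6-O9 forms, and C8-O9 breaks. The three reacting atoms C6, C8 and O9 make a ring of three atoms at the transition state.

Now the forecaster's reasoning. The forecaster argued that the cyano group and the carbonyl oxygen make C8 strongly electrophilic. It reasoned that the carbon of the small reactant is its nucleophilic end, so that this carbon should attach to C8 most completely. The forecaster judged the methoxy oxygen to be a poor leaving group that would be only weakly drawn toward C6. The bond from C6 to O9 was therefore expected to be the longer of the two new bonds at the transition state.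

How high a barrier did it picture? The forecaster reasoned that nothing catalyses the step and that a strong ester bond would have to be given up unassisted. It thought that the small reactant would be a reluctant partner, and it expected the tight ring to add to the cost. The forecaster assumed that the cyano group would ease the attack on C8 and that it could not remove the cost of opening the ester bond. The forecaster thought the product only slightly more stable than the reactants, so it expected a central transition state.

Now you can look at the calculated saddle point. Its geometry shows lengths of 1.59 Å for C8-C6 and 1.87 Å for C6-O9 and 1.68 Å for C8-O9 at the transition state. How much bonding sits in those distances? A word on definitions comes before the answer: the charges are IAO charges and the bond orders are of Wiberg's kind, in the IAO basis, at B3LYP-D3(BJ)/def2-SVP on the data set's geometries. On the two new bonds: the bond order of C8-C6 at the transition state, 0.77, is larger than that of C6-O9, 0.41. The bond that breaks keeps a bond order of 0.52 for C8-O9 at the transition state. On how much each new bond has changed: C8-C6 stands at 89% of its change in bond order, and C6-O9 stands at 36% of its change in bond order. For the breaking bond, C8-O9 stands at 55% of its change in bond order. Over the whole set, on average the three forming and breaking bonds stand at 60% of their change in bond order.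

Now you need energies, and a convention for them: the level is B3LYP-D3/TZVP in the gas phase and the energies are given in electronic energy, unless something else is named; a barrier is counted from the separate reactants, each as the data set optimised it on its own. Bond orders and charges are ours, at B3LYP-D3(BJ)/def2-SVP on the geometries of the RGD1 data set; the energies are that set's own, at B3LYP-D3/TZVP; the set assigned the saddle point to this reaction with a trained classifier, and it reports no path followed from it at a DFT level. The calculation gives a 55.5 kcal/mol barrier in electronic energy at B3LYP-D3/TZVP in the gas phase (above the separate reactants, each as the data set optimised it on its own). How do the two sides compare? The calculation gives a reaction energy of 0.9 kcal/mol in electronic energy at B3LYP-D3/TZVP in the gas phase (between the molecules of the two sides, each as the data set optimised it on its own). For the back reaction it gives a 54.5 kcal/mol reverse barrier in electronic energy at B3LYP-D3/TZVP in the gas phase (above the product as the data set optimised it on its own).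

That leaves the verdicts, item by item. On the carbon-carbon distance: the blind forecast of 1.75 Å for C8-C6 at the transition state is 0.16 Å longer than the calculated value. On the new carbon-oxygen distance: the forecast of 1.95 Å for C6-O9 is 0.08 Å longer than the calculated value and counts as a hit. On the height of the climb: the blind forecast of 48.0 kcal/mol for the barrier in electronic energy at B3LYP-D3/TZVP in the gas phase (above the separate reactants, each as the data set optimised it on its own) lies 7.5 kcal/mol under the calculated value. On the position of the saddle point: the blind forecast that the transition state would be central does not hold: the transition state is late.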